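`COC[C:5]1([C:1](=[O:8])[N-:6][Cl:4])CC1`

A: C5-N6 has to form, and C5-C1 and N6-Cl4 have to break, in `COC[C:5]1([C:1](=[O:8])[N-:6][Cl:4])CC1>>COC[C:5]1([N:6]=[C:1]=[O:8])CC1.[Cl-:4]`.

B: So one bond forms and two break. Give me the neighbours of C5 on the left-hand side.

A: The reactant holds a three-membered carbon ring. C5 belongs to that ring and also carries the methoxymethyl group and C1. C1 is the carbonyl carbon, double-bonded to O8 and single-bonded to N6. N6 bears the negative charge and the chlorine Cl4.

B: Now the right-hand side.

A: C5 keeps the ring and the methoxymethyl group, and its new partner is N6 where C1 stood. C1 now sits between N6 and O8, and C1-N6 rises to a double bond. O8 stays double-bonded to C1. Cl4 stands apart and carries the negative charge. The two ring methylene carbons and the ether oxygen take part in no drawn bond change.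

B: Then name the step.

A: The step drawn here, read from left to right, is a Hofmann rearrangement of an N-haloamide anion to an isocyanate and a halide ion.

B: State the terms of the calculation.

A: Energies are given in electronic energy at B3LYP-D3(BJ)/ma-def2-SVP (with p functions on hydrogen) in a conductor-like polarizable continuum model of water and a barrier is counted from the minimum at the reactant end of the path, unless something else is named; the geometries were optimised in that medium too. By bond order is meant the Wiberg bond order in the IAO basis.

B: Then take me along the path from the reactant end.

A: Watch C5, N6 and Cl4. 3% into the stretch of the path in which the bonds change, the electronic energy at B3LYP-D3(BJ)/ma-def2-SVP (with p functions on hydrogen) in a conductor-like polarizable continuum model of water stands at 5.5 kcal/mol above the minimum at the reactant end of the path; C5-N6 is 2.32 Å long (bond order 0.04), C5-C1 is 1.56 Å long (0.87), N6-Cl4 is 1.99 Å long (0.82).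

B: Where does the transition state lie?

A: 35% of the stretch of the path in which the bonds change lies before the transition state. The three forming and breaking bonds have made 42% of their change in bond order at the transition state, on average: by that measure (under 40% early, over 60% late) it is central; where it lies on the way, in per cent of the stretch, is another measure.

B: How high does it stand?

A: The climb comes out as a barrier of 14.8 kcal/mol above the minimum at the reactant end of the path, in electronic energy at B3LYP-D3(BJ)/ma-def2-SVP (with p functions on hydrogen) in a conductor-like polarizable continuum model of water. Beside it stands a barrier of 21.9 kcal/mol above the minimum at the reactant end of the path, in electronic energy at ωB97M-V/def2-TZVP//B3LYP-D3(BJ)/ma-def2-SVP (with p functions on hydrogen) in a conductor-like polarizable continuum model of water.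

B: At that saddle point, where do C5-N6 and C5-C1 stand against N6-Cl4?

A: At the transition state, C5-N6 is less advanced than N6-Cl4, and at the transition state, C5-C1 is less advanced than N6-Cl4.

B: Do the bonds change together or one after the other?

A: Along the path C5-C1 and C5-N6 change together. Along the path C5-N6 lags behind N6-Cl4, and along the path C5-C1 lags behind N6-Cl4.

B: Go on along the stretch, and stay with those bonds.

A: Look again at C5-N6, C5-C1 and N6-Cl4. 99% into the stretch of the path in which the bonds change, the electronic energy at B3LYP-D3(BJ)/ma-def2-SVP (with p functions on hydrogen) in a conductor-like polarizable continuum model of water stands at 28.9 kcal/mol below the minimum at the reactant end of the path; C5-N6 is 1.48 Å long (bond order 0.89), C5-C1 is 2.16 Å long (0.05), N6-Cl4 is 3.08 Å long (0.01). The point at 99% of that stretch is not the path's end: its energy stands 16.2 kcal/mol above the minimum at the product end of the path. The step has a -45.1 kcal/mol reaction energy between the minima at the two ends of the path, in electronic energy at B3LYP-D3(BJ)/ma-def2-SVP (with p functions on hydrogen) in a conductor-like polarizable continuum model of water. With the geometries unchanged, a better level, ωB97M-V/def2-TZVP, gives this step a reaction energy of -36.6 kcal/mol.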